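The reactant as drawn is a three-membered carbon ring that carries an exocyclic methylene group on one ring carbon and a primary amide group on another; the third ring member is a methylene unit.

`C=[C:3]1C[CH:1]1[C:6](N)=[O:8]>>C=[C:3]1C[CH:1]=[C:6](N)[O:8]1`

The product as drawn is a five-membered ring that holds one oxygen atom, with the amino group now on a ring carbon. On the way, C3-O8 forms and C3-C1 breaks.

The IAO charges on the labelled atoms, at B3LYP-D3(BJ)/def2-SVP, in e, each at the reactant end of the path, at the transition state and at the product end: C3 0.03, 0.21, 0.21; C1 -0.20, -0.34, -0.32; C6 0.44, 0.40, 0.30; O8 -0.49, -0.51, -0.31.

C1 is the ring carbon that bears the amide group, and the largest shift toward negative charge among the labelled atoms on the way to the transition state is C1's: 0.14 e.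

C3 is the ring carbon that bears the exocyclic methylene group, and on the way to the transition state C3 has become more positive by 0.18 e: the largest such shift among the labelled atoms.

The Wiberg bond orders (IAO basis, at B3LYP-D3(BJ)/def2-SVP) of the bonds that change, again at the reactant end of the path, the transition state and the product end: C3-O8 0.01, 0.28, 1.01; C3-C1 0.96, 0.41, 0.00; C6-C1 0.96, 1.24, 1.69; C6-O8 1.70, 1.40, 1.01.

C3-C1 is a bond of the small carbon ring, while C3-O8 joins the amide oxygen to the carbon next to the exocyclic methylene group; at the transition state C3-C1, which breaks, has gone through 57% of its change in bond order, the most among the bonds that form or break, and C3-O8, which forms, through 27%, the least.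

Over the bonds that form or break (C3-O8 and C3-C1), and not over those that only change their order, the synchronicity at the transition state comes to 0.64; at 1 all of them would have gone through the same share of their change in bond order.

Reactant end of the path, transition state, product end: in that order, the sum of the Wiberg orders of the changing bonds that end at one atom: C1 (C3-C1 and C6-C1): 1.92, 1.65, 1.69, the transition state's neither the lowest nor the highest of the three by as much as 0.10; C3 (C3-O8 and C3-C1): 0.97, 0.69, 1.01, the transition state's the lowest of the three.

For the passage from the three-membered carbon ring to the oxygen-holding ring, through a transition state in which the reacting atoms form a ring of four atoms, the calculation gives a barrier in electronic energy above the minimum at the reactant end of the path at ωB97M-V/def2-TZVP//B3LYP-D3(BJ)/def2-SVP in the gas phase that comes to 56.8 kcal/mol.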